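`C[N-:5][N+:8]#[C:9]C(F)(F)F.CO[CH:2]=[CH2:3]`

Student: How high is the barrier when these two molecules close a ring, and what does the transition state look like?

Tutor: Let me begin where a forecaster who saw only the drawn structures began. The forecaster thought that the ring would close in one event. It reasoned that only pi bonds are traded for sigma bonds, so the step should release much energy and the transition state should be early.

Next came the substituents. The forecaster reasoned that the trifluoromethyl group would pull electron density away from C9 and make it the electrophilic end. It reasoned that the methoxy group on C2 would push density toward C3 and make C3 the nucleophilic end. The forecaster concluded that the filled alkene orbital and the empty dipole orbital would carry the interaction. It therefore expected a tighter C9-C3 contact and a longer N5-C2 contact at the transition state. The barrier was expected to be low for a cycloaddition, because the two molecules should complement each other electronically and the dipole should lose little on bending.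

Now the structures themselves, and then the calculation. To fix the names, partner A is `C[N-:5][N+:8]#[C:9]C(F)(F)F`, which bears N5, N8 and C9, and partner B is `[CH2:3]=[CH:2]OC`, which bears C2 and C3. The whole step is `C[N-:5][N+:8]#[C:9]C(F)(F)F.CO[CH:2]=[CH2:3]>>CO[C@@H:2]1[N:5](C)[N:8]=[C:9](C(F)(F)F)[CH2:3]1`. As drawn, C9-C3 forms and N5-C2 forms, and the product `CO[C@H:2]1[CH2:3][C:9](C(F)(F)F)=[N:8][N:5]1C` holds a ring of five atoms. The reacting atoms C9, N8, N5, C2 and C3 make up a ring of five atoms at the transition state as well.

Take the geometry of the saddle point to start with. The optimised structure has C9-C3 at 2.27 Å at the transition state. On this carbon-carbon contact, the forecast of 2.20 Å for C9-C3 is 0.07 Å shorter than the calculated value and counts as a hit. The nitrogen end of partner A shows N5-C2 at 2.75 Å. The forecast of 2.55 Å for N5-C2 is 0.20 Å shorter than the calculated value.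

How far have the bonds come at that point? A word on conventions: bond orders are Wiberg bond orders in the IAO basis and charges are IAO charges, at B3LYP-D3(BJ)/def2-SVP. In these terms C9-C3 stands at 25% of its change in bond order at the transition state, and N5-C2 stands at 10% of its change in bond order. The motion across the saddle point belongs to a single imaginary frequency of 266i cm-1, and in it C9-C3 makes up 88% of the stretching of the two forming bonds in the imaginary mode. For the pair, the two forming bonds have made 18% of their change in bond order on average at the transition state. Concerning the place of the saddle point on the path, the blind forecast that the transition state would be early holds: the saddle point is early.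

The electrons can be followed too. Between the frontier orbitals, the gap from the HOMO of partner A to the LUMO of partner B at B3LYP-D3(BJ)/def2-SVP, 7.9 eV, is larger than the gap from the HOMO of partner B to the LUMO of partner A at B3LYP-D3(BJ)/def2-SVP, 4.9 eV. In the charges of the two molecules, partner B has given up 0.13 e of charge at the transition state.

That leaves your question about the height. For the energies, what follows is enthalpy at ωB97M-V/def2-TZVP on geometries from B3LYP-D3(BJ)/def2-SVP in the gas phase wherever nothing else is named, with each barrier counted from the separated molecules. The ring closure comes with a reaction energy of -71.7 kcal/mol in enthalpy between the separate, relaxed molecules of the two sides at ωB97M-V/def2-TZVP//B3LYP-D3(BJ)/def2-SVP in the gas phase. The climb to the saddle point comes out as a 6.0 kcal/mol barrier in enthalpy above the separated molecules at ωB97M-V/def2-TZVP//B3LYP-D3(BJ)/def2-SVP in the gas phase. Against that number, the blind forecast of 9.5 kcal/mol for the barrier in enthalpy above the separated molecules at ωB97M-V/def2-TZVP//B3LYP-D3(BJ)/def2-SVP in the gas phase lies 3.5 kcal/mol over the calculated value.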